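In `O=[C:3]=[CH:8]Cl.COC(OC)[CH:1]=[O:7]>>COC(OC)[C@H:1]1[C@H:8](Cl)[C:3](=O)[O:7]1`, chlorine and one hydrogen sit on C8, the terminal carbon of the ketene `O=[C:3]=[CH:8]Cl`, and next to it stands C3, the central carbon, which bears C8 and its own oxygen. In the other partner, the aldehyde `COC([CH:1]=[O:7])OC`, C1 is the carbonyl carbon and O7 is its oxygen. C1 bears one hydrogen and a dimethoxymethyl group, whose carbon carries two methoxy groups and one hydrogen. The two methoxy groups stand one atom away from C1, and O7 carries no substituent. As drawn, from left to right, this step is a [2+2] cycloaddition of a ketene with a carbonyl compound to a beta-lactone.

The product is `COC(OC)[C@@H:1]1[O:7][C:3](=O)[C@H:8]1Cl`. Its skeleton is a four-membered ring of three carbons and one oxygen. Two bonds form in this step. C8-C1 is a new bond between the chlorine-bearing carbon of the ketene and the carbonyl carbon of the aldehyde. C3-O7 is a new bond between the central carbon of the ketene and the aldehyde oxygen. C8-C3 drops to a single bond, and C1-O7 drops to a single bond; both stay in the ring as ring bonds. The remaining double bond of the ketene, from C3 to its own oxygen, stays as drawn and becomes the carbonyl group of the lactone. In the ring, C3 is bonded to O7 and C8, and this carbonyl carbon with O7 makes up the ester linkage. C8 keeps its chlorine and its hydrogen and stands between C3 and C1. C1 keeps its hydrogen and the dimethoxymethyl group and stands between C8 and O7. Chlorine and the dimethoxymethyl group therefore sit on neighbouring ring carbons. As drawn, C1 and C8 are the two stereocentres of the product. The chlorine and the methoxy groups stay on their carbons from end to end. The four reacting atoms are C1, C3, C8 and O7, and each of them ends with one new neighbour.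

Counted from the complex of the two partners, the energies are electronic, at B3LYP-D3(BJ)/def2-SVP in the gas phase; how far a bond has come is measured by the share made of its change in Wiberg bond order from end to end of the path. This step's barrier is 19.4 kcal/mol and its reaction energy -33.5 kcal/mol. The saddle point in numbers: C8-C1 2.25 Å (bond order 0.29) and C3-O7 1.89 Å (bond order 0.35). The 342 steps of its class, computed alike, have a median of 34% for how far the two forming bonds have come at the saddle point, and eight of ten lie between 29% and 41%; here it is 32% on the mean: this step lies inside that span. Up to a reaction energy of -30.7 kcal/mol, their median, these steps make up the more downhill half, with saddle points at a median of 32%; the other half at 36%: 4 points apart, the more downhill half the less far along, but step by step the tie is weak (a correlation of +0.33 between reaction energy and progress; under +0.50): in this class the two halves do not part clearly; this step is of the more downhill half. Beside two other classes computed alike, from the most downhill on, each with its median reaction energy and the median of how far the bonds have come at its saddle points: 65 steps of the kind a loss of carbon dioxide from a dioxazolone to an isocyanate (the Lossen type): -46.0 kcal/mol, 45%; this step's own class, 342 steps: -30.7 kcal/mol, 34%; 409 steps of the kind a retro-hetero-Diels-Alder loss of carbon dioxide from a 3,6-dihydro-2-pyranone to a diene: -0.4 kcal/mol, 53%. In this step's class the bonds have come within 7 points of the class's median in eight of ten or more of the steps: so much to allow for on a next step of the class.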